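`CC(C)/[CH:9]=[S+:2]/[O-:1].COC(OC)[C:7]#[CH:5]>>COC(OC)[C:7]1=[CH:5][C@H:9](C(C)C)[S:2][O:1]1`

`CC(C)/[CH:9]=[S+:2]/[O-:1].CC(C)(C)[C:7]#[CH:5]>>CC(C)[C@H:9]1[S:2][O:1][C:7](C(C)(C)C)=[CH:5]1`

The two reactions shown share their class: either one, taken from left to right as drawn, is a 1,3-dipolar cycloaddition of a sulfine (a thiocarbonyl oxide) to an alkyne.

The single change between the two reactions is the group on C7: the dimethoxymethyl member carries there a carbon bearing one hydrogen and two methoxy groups, the tert-butyl member a carbon bearing three methyl groups. On the left-hand side of each reaction stand two molecules. One is the sulfine, in which an isopropyl group sits on C9, C9 is doubly bonded to S2, and S2, with a formal positive charge, is bonded to O1, with a formal negative charge. The other is a terminal alkyne, with C5 bearing hydrogen and triply bonded to C7. On the right-hand side stands one molecule, with a five-membered ring of C7, C5, C9, S2 and O1. In both reactions the right-hand side has two bonds that the left-hand side has not: C9-C5 and O1-C7 form. C9-S2 drops to a single bond, and the triple bond C5-C7 drops to a double bond. The formal charges on S2 and O1 are gone. The changed group sits directly on C7, an atom whose bonds change, on each side: on an alkyne carbon on the left-hand side, and on the ring carbon bonded to O1 and doubly bonded to C5 on the right-hand side.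

Only the kind of energy changes; level and medium stay B3LYP-D3(BJ)/def2-SVP and the gas phase; the four numbers rest on the structures optimised at B3LYP-D3(BJ)/def2-SVP, on which the harmonic frequencies are computed at the same level; reaction energies are ranked with their signs, the more negative being the lower, and not ranked at 1.0 kcal/mol or less apart; right-hand side less left-hand side, taken between the separate, relaxed molecules of the two sides: that is either member's reaction energy; in the free energies the temperature is 298.15 K and each molecule is an ideal gas at 1 atm; a product that is one molecule has less free motion than the two reactants had, and only the free energy counts that loss of entropy.

The reaction energies in electronic energy are -70.7 kcal/mol (the dimethoxymethyl member) and -68.4 kcal/mol (the tert-butyl member): the dimethoxymethyl member is lower in reaction energy by 2.3 kcal/mol.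

For the reaction energy in free energy the calculation returns -52.1 kcal/mol for the dimethoxymethyl member and -50.8 kcal/mol for the tert-butyl member; the difference comes to 1.3 kcal/mol, and the lower value belongs to the dimethoxymethyl member.

The difference, the tert-butyl member's reaction energy less the dimethoxymethyl member's, is what a formal exchange would cost or give: the tert-butyl member's reaction forwards together with the dimethoxymethyl member's backwards.

From electronic energy to free energy, +18.6 kcal/mol is the shift of the dimethoxymethyl member's reaction energy and +17.6 kcal/mol that of the tert-butyl member's; the difference between the two changes by 1.0 kcal/mol, from +2.3 kcal/mol to +1.3 kcal/mol.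

For 566 pairs from 461 reactions of the class, this change of the kind of energy shifts a reaction energy by 17.2 kcal/mol and the difference within a pair by 0.6 kcal/mol, median sizes; in eight pairs out of ten the difference changes by at most 1.0 kcal/mol; for the 435 pairs that can be ranked in electronic energy, the ranking in free energy is the same in 403, reversed in none and too close to call in 32; this pair is part of that count.

Given a further pair from this class, the difference in free energy can be put equal to the one in electronic energy, a rule that is off by 1.0 kcal/mol or less eight times out of ten; in 403 of the 435 ranked pairs the lower member stays the same; the 0.6 kcal/mol of a difference compares with 17.2 kcal/mol for a reaction energy on its own: at least double; the 1.0 kcal/mol reflects how the differences scatter, not how accurate the harmonic treatment is.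

This pair: a change of 1.0 kcal/mol in the difference, within the 1.0 kcal/mol that covers eight pairs in ten; in electronic energy as in free energy, the lower reaction energy belongs to the dimethoxymethyl member.

How often such an estimate holds was counted on some computed cases of the class; for further cases it may hold less often.

The def2-SVP basis is too small for the bonds of oxidised sulfur. B3LYP-D3(BJ)/def2-SVP puts the electronic reaction energies too low: on the same geometries ωB97M-V/def2-TZVP gives -57.2 kcal/mol for the dimethoxymethyl member and -55.2 kcal/mol for the tert-butyl member.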